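Which bonds have to be made and broken in `F[Si:2](F)(F)[CH2:3]/[CH:1]=[CH:8]/c1cccnc1>>F[Si:2](F)(F)[C@@H:8](c1cccnc1)[CH:1]=[CH2:3]`? You make Si2-C8 and you break Si2-C3. The step drawn here, read from left to right, is a 1,3-silyl shift of an allylsilane. Start with the molecule on the left. You are looking at a chain of three carbons: C3 is a methylene carbon carrying the trifluorosilyl group, and it is joined to C1. C1 and C8 share the double bond, each with one hydrogen, and as drawn C3 and the ring stand trans across that bond. What does C8 carry? A pyridine ring, and one ring carbon separates the point of attachment from the nitrogen. Now take the molecule on the right. Silicon passes from C3 to C8. C3-C1 rises to a double bond, and C1-C8 drops to a single bond. What has become of C3? It is now the methylene end of a vinyl group. And C8? It has four different partners: a hydrogen, the trifluorosilyl group, the pyridine ring and C1. C8 is therefore a stereocentre, and the product is drawn as one enantiomer, with a definite configuration at that carbon. The energies are electronic, in the gas phase; a reaction energy is the difference between the reactant and the product, each at its lowest located minimum; both levels are run on one set of geometries, from B3LYP-D3(BJ)/def2-SVP. At B3LYP/def2-SVP this step's reaction energy is 8.4 kcal/mol; at B3LYP-D3(BJ)/def2-SVP it is 6.0 kcal/mol, a shift of -2.4 kcal/mol. Over 227 counted steps of this class, the median shift is -2.0 kcal/mol, with eight of ten between -2.8 kcal/mol and -0.7 kcal/mol; among those counted, this step lies inside that span. On a further step of the class, its reaction energy at B3LYP/def2-SVP less 2.0 kcal/mol stands for the one at B3LYP-D3(BJ)/def2-SVP, with a margin of 1.3 kcal/mol (how far that span reaches from its median); that margin is on the change of level alone. For this step the rule yields 8.4 kcal/mol less 2.0 kcal/mol, that is 6.4 kcal/mol; the value computed at B3LYP-D3(BJ)/def2-SVP is 6.0 kcal/mol; the two values lie 0.4 kcal/mol apart, inside the margin.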